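Exam question: by what path, and over what barrier, does the lactone `COC[C@:9]1(C)[CH2:5][C:2](=O)[O:6]1` split into the ketone `COCC(C)=O` and ketene `C=C=O`?

The ring of the reactant has four atoms. C9 carries a methyl group and a methoxymethyl group, and it is bonded to the ring oxygen O6 and to the ring methylene C5. C5 stands next to C2, the carbonyl carbon, and C2 is bonded to O6. Two ring bonds break, C5-C9 and O6-C2. C5-C2 rises to a double bond in ketene, and C9-O6 rises to a double bond in the ketone. C9 ends as the carbonyl carbon of the ketone, still carrying its methyl and methoxymethyl groups, and O6 becomes the ketone oxygen. C2 and C5 make up the ketene.

From these structures one would expect a fully synchronous four-centre fragmentation to be disfavoured by the orbitals, and the forecaster reasoned that the path should be strongly asynchronous. Heterolytic cleavage of C5-C9 would leave positive character on C9, and that charge should spread onto O6 as an oxocarbenium-like fragment. Negative character on C5 would spread onto the ester carbonyl as an enolate. The forecaster concluded that C5-C9 would stretch far ahead of O6-C2. It expected O6-C2 to let go only once C9 had turned trigonal. The forecaster pictured a two-stage profile through one transition state, with a zwitterion-like region beyond the saddle. It expected the saddle to sit roughly midway along the path, since the opening cleavage should carry the main share of the work. The forecaster reasoned that the substituents on C9 would ease the barrier and that breaking a carbon-carbon bond with charge separation would set its height.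

Now the calculation. Energies are given in electronic energy at B3LYP-D3(BJ)/def2-SVP in the gas phase, unless something else is named, and a barrier is counted from the minimum at the reactant end of the path. Bond orders are Wiberg bond orders in the IAO basis.

The place to look is the pair of ring bonds that break, C5-C9 and O6-C2. In the calculation, at 49% of the stretch of the path in which the bonds change the electronic energy at B3LYP-D3(BJ)/def2-SVP in the gas phase is 49.5 kcal/mol above the minimum at the reactant end of the path, with C5-C9 at 2.25 Å (bond order 0.47), O6-C2 at 1.58 Å (0.67).

The next thing to settle is where the saddle lies on this stretch. The transition state comes at 58% of the stretch of the path in which the bonds change. The climb to that saddle comes out as a 51.0 kcal/mol barrier in electronic energy above the minimum at the reactant end of the path at B3LYP-D3(BJ)/def2-SVP in the gas phase. Beside it stands a 55.2 kcal/mol barrier in electronic energy above the minimum at the reactant end of the path at ωB97M-V/def2-TZVP//B3LYP-D3(BJ)/def2-SVP in the gas phase. On the height: the blind forecast of 50.0 kcal/mol for the barrier in electronic energy above the minimum at the reactant end of the path at B3LYP-D3(BJ)/def2-SVP in the gas phase lies 1.0 kcal/mol under the calculated value and counts as a hit. The blind forecast that the transition state would be central holds: judged by how far the bond changes have come, the transition state is central.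

The two breaking bonds can each be timed along the path. C5-C9 is half changed at 47% of the stretch of the path in which the bonds change. O6-C2 is half changed at 58% of that stretch. As for their sequence, the blind forecast that C5-C9 would change before O6-C2 along the path has the numbers leaning in its favour: they put C5-C9 ahead, though not by enough on every measure for a firm call.

What remains to look at is the product end of the stretch, with the same two ring bonds once more. On the computed path, at 100% of the stretch of the path in which the bonds change the electronic energy at B3LYP-D3(BJ)/def2-SVP in the gas phase is 35.3 kcal/mol above the minimum at the reactant end of the path, with C5-C9 at 2.74 Å (bond order 0.02), O6-C2 at 2.21 Å (0.09). Regarding the form of the whole profile, the blind forecast that the path would run in two stages does not hold: the path has a single stage.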